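Question: in `C[C:9](O[CH2:4]N)=[C:3](C)[CH3:5]>>C[C:9]1([C:3](C)=[CH2:5])O[CH:4]1N.[H][H]`, of the hydrogen on the methylene group between oxygen and nitrogen and the hydrogen on an allylic methyl group, whose charge changes most on the way to the transition state?

Answer. The starting molecule `C[C:9](O[CH2:4]N)=[C:3](C)[CH3:5]` is an enol ether with an aminomethyl group on its oxygen; the products are the epoxide `C[C:9]1([C:3](C)=[CH2:5])O[CH:4]1N` and dihydrogen `[H][H]`. H4-H5 and C4-C9 form, C4-H4 and C5-H5 break. In the calculation the product end of the path is one complex in which the product molecules lie side by side.

The IAO charges on the named atoms, at B3LYP-D3(BJ)/def2-SVP, in e, each at the reactant end of the path, at the transition state and at the product end: H4 0.08, -0.06, 0.00; C4 0.08, 0.15, 0.17; C9 0.17, 0.17, 0.19; C3 -0.03, -0.02, 0.02; C5 -0.38, -0.33, -0.33; H5 0.13, 0.00, -0.01.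

H4 is a hydrogen of the methylene group that lies between the ether oxygen and the amino nitrogen, and H5 is a hydrogen of a methyl group on the alkene carbon C3; on the way to the transition state H4 and H5 have become more negative by 0.14 e and 0.13 e: the two largest such shifts among the named atoms. H4 is bonded to C4, which is one end of C4-C9, and it lies elsewhere in the molecule than C5-H5.

The Wiberg bond orders (IAO basis, at B3LYP-D3(BJ)/def2-SVP) of the bonds that change, again at the reactant end of the path, the transition state and the product end: H4-H5 0.00, 0.57, 0.99; C4-C9 0.00, 0.26, 0.94; C4-H4 0.93, 0.34, 0.00; C5-H5 0.95, 0.33, 0.00; C9-C3 1.77, 1.47, 0.97; C5-C3 1.04, 1.37, 1.90.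

C5 is the methyl carbon that becomes the terminal methylene group of the product's alkene, and C9 is the alkene carbon that bears the ether oxygen and becomes a ring carbon of the epoxide; at the transition state C5-H5, which breaks, has gone through 65% of its change in bond order, the most among the bonds that form or break, and C4-C9, which forms, through 27%, the least. The synchronicity at the transition state is 0.84: it is counted only over the bonds that form or break (H4-H5, C4-C9, C4-H4 and C5-H5), not over those that only change their order, and 1 would mean that all of them have gone through the same share of their change in bond order. C5-H5 makes up 38% of the stretching of the four forming and breaking bonds in the transition state's imaginary mode (1040i cm-1): the largest share.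

With the six reacting atoms H4, C4, C9, C3, C5 and H5 set in a ring at the transition state, the computed path has a 98.4 kcal/mol barrier in electronic energy above the minimum at the reactant end of the path at ωB97M-V/def2-TZVP//B3LYP-D3(BJ)/def2-SVP in the gas phase.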